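In the step `FC(F)(F)c1cccc([C:3]([CH:2]=[C:4]=[O:7])=[O:8])c1.CO[C:5]#[CH:1]>>CO[c:5]1[o:8][c:3](-c2cccc(C(F)(F)F)c2)[cH:2][c:4](=[O:7])[cH:1]1`, which bonds have to be made and broken, between which labelled atoms, and what sits at those atoms?

As drawn, from left to right, this step is a [4+2] cycloaddition of an alpha-oxoketene with an alkyne to a 4H-pyran-4-one.

Two bonds have to be made: O8-C5 and C4-C1. No bond breaks outright, and the other drawn changes are changes of bond order between atoms that stay joined. The alpha-oxoketene holds its ketene unit in C2, C4 and O7, with C4 doubly bonded to both of its neighbours. C2 bears one hydrogen and is singly bonded to the ketone carbon C3, whose double bond goes to O8. C3 also carries a benzene ring, and that ring has a trifluoromethyl group in the meta position to C3. The alkyne is methoxyacetylene: C5 and C1 share the triple bond, C5 bears the methoxy group through its oxygen, and C1 is the terminal carbon with one hydrogen. The product contains a new six-membered ring with one oxygen atom in it. The ring runs O8, C3, C2, C4, C1, C5, and the new bond O8-C5 closes it. O8-C3 drops to a single bond, and C2-C4 drops to a single bond. C3-C2 rises to a double bond, and C5-C1 drops to a double bond. In the product, O8 is a ring oxygen between the aryl-bearing C3 and the methoxy-bearing C5, and O7 is the carbonyl oxygen on C4, which now has C1 as a neighbour.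

By reaction energy is meant the difference between the separate, relaxed molecules of the two sides; all energies are electronic energies in the gas phase; the geometries come from B3LYP-D3(BJ)/def2-SVP and stay the same at both levels. This step's reaction energy is -74.3 kcal/mol at B3LYP-D3(BJ)/def2-SVP and -67.1 kcal/mol at B3LYP-D3(BJ)/def2-TZVP: the reaction energy shifts by +7.2 kcal/mol. Within the class, over 277 counted steps, the same change of level shifts the reaction energy by +7.7 kcal/mol in the median, by +7.0 kcal/mol to +8.8 kcal/mol in eight of ten; this step, one of those counted, lies inside that span. With a further step of this class in hand, the estimate of the reaction energy at B3LYP-D3(BJ)/def2-TZVP is the value at B3LYP-D3(BJ)/def2-SVP plus 7.7 kcal/mol, usually to within 1.1 kcal/mol, as far as that span reaches from the median; such a margin covers the move from one level to the other and says nothing of the error left at the second. This step by the rule: -74.3 kcal/mol plus 7.7 kcal/mol comes to -66.6 kcal/mol; at B3LYP-D3(BJ)/def2-TZVP the calculation gives -67.1 kcal/mol, 0.5 kcal/mol away, inside the margin.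

How often such an estimate holds was counted on some computed cases of the class; for further cases it may hold less often.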